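Notes to self: structures to start with, numbers afterwards. The drawing is `c1cc([C:8]#[N+:4][N-:2][C:1]2=[C:9]([CH3:10])CCC2)co1>>c1cc(/[CH:8]=[N:4]/[N:2]=[C:1]2/CCC[C:9]2=[CH2:10])co1`. On the left, C8 carries a furan ring and holds no hydrogen; it is triply bonded to N4, which has a formal plus charge. N2, next along, has a formal minus charge and is bonded to C1. C1 is double-bonded to C9, and C9 carries the methyl carbon C10, which holds H10. The carbocycle has five members, three of them methylene groups. On the right, the formal charges are gone, C8 bears the former H10, and C10 is a methylene end on C9.

Reading the bonds off the drawing: the C8-H10 bond forms and the C10-H10 bond breaks, in the same step. C10-C9 rises to a double bond, C9-C1 drops to a single bond, and C1-N2 rises to a double bond. N4-C8 goes from triple to double as drawn.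

The step drawn here, read from left to right, is a [1,6] shift of hydrogen from a methyl group, cis to the dipole on the far carbon of the vinyl group, to the nitrile carbon of an N-vinyl nitrile imine, giving an azine. This shift is one of two rival steps of this nitrile imine, and this calculation does not show it to beat the other, ring closure to a 4H-pyrazole.

What is open: how high is the climb for H10 on its way from C10 across to C8? From where is that climb counted? How far does the number move with the level on fixed geometries, and how far with a continuum medium? And where does the step land in energy?

The setting, unless another is named: electronic energy, ωB97M-V/def2-TZVP//B3LYP-D3(BJ)/def2-SVP, the gas phase, with a barrier measured from the reactant at its lowest located minimum. In the calculation, the shift of H10 from C10 to C8 faces a barrier that comes to 27.5 kcal/mol in electronic energy above the reactant at its lowest located minimum at ωB97M-V/def2-TZVP//B3LYP-D3(BJ)/def2-SVP in the gas phase.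

There is a second starting point for the count. The calculation also assigns this saddle point a barrier that comes to 25.1 kcal/mol in electronic energy above the minimum at the reactant end of the path at ωB97M-V/def2-TZVP//B3LYP-D3(BJ)/def2-SVP in the gas phase.

The level comes next, with the geometries held. On the geometries optimised at B3LYP-D3(BJ)/def2-SVP, the saddle point's and those of the minima on both sides, the barrier in electronic energy above the reactant at its lowest located minimum in the gas phase comes to 25.8 kcal/mol at B3LYP-D3(BJ)/def2-SVP, 27.8 kcal/mol at M06-2X/6-31G(d), 26.4 kcal/mol at ωB97X-D/6-311+G(d,p), 27.4 kcal/mol at ωB97X-D/def2-TZVP and 27.5 kcal/mol at ωB97M-V/def2-TZVP. Against the geometry's own level, from B3LYP-D3(BJ)/def2-SVP to M06-2X/6-31G(d)//B3LYP-D3(BJ)/def2-SVP the barrier, counted from the reactant at its lowest located minimum, rises by 2.0 kcal/mol; both barriers are in electronic energy in the gas phase. In the same comparison, from B3LYP-D3(BJ)/def2-SVP to ωB97X-D/6-311+G(d,p)//B3LYP-D3(BJ)/def2-SVP the barrier, counted from the reactant at its lowest located minimum, moves by 0.6 kcal/mol: the two values count as about the same; both barriers are in electronic energy in the gas phase. Likewise, from B3LYP-D3(BJ)/def2-SVP to ωB97X-D/def2-TZVP//B3LYP-D3(BJ)/def2-SVP the barrier, counted from the reactant at its lowest located minimum, rises by 1.6 kcal/mol; both barriers are in electronic energy in the gas phase.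

The continuum models come last. The barrier, counted from the reactant at its lowest located minimum, falls by 1.1 kcal/mol on the way from the gas phase into a conductor-like polarizable continuum model of acetonitrile, at B3LYP-D3(BJ)/def2-SVP, in electronic energy. With the other model of that solvent, the barrier, counted from the reactant at its lowest located minimum, moves by 0.6 kcal/mol on the way from the gas phase into the SMD (solvation model based on density) continuum model of acetonitrile, at B3LYP-D3(BJ)/def2-SVP, in electronic energy: the two values count as about the same. Turning to the second solvent, the barrier, counted from the reactant at its lowest located minimum, moves by 0.5 kcal/mol on the way from the gas phase into a conductor-like polarizable continuum model of toluene, at B3LYP-D3(BJ)/def2-SVP, in electronic energy: the two values count as about the same. With its other model, the barrier, counted from the reactant at its lowest located minimum, moves by 0.3 kcal/mol on the way from the gas phase into the SMD (solvation model based on density) continuum model of toluene, at B3LYP-D3(BJ)/def2-SVP, in electronic energy: the two values count as about the same.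

Now the landing point. The step has a reaction energy that comes to -23.2 kcal/mol in electronic energy between the minima at the two ends of the path at B3LYP-D3(BJ)/def2-SVP in the gas phase. It also has a reaction energy that comes to -29.1 kcal/mol in electronic energy between the minima at the two ends of the path at ωB97M-V/def2-TZVP//B3LYP-D3(BJ)/def2-SVP in the gas phase.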